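Which groups sit on the reacting atoms? The reaction as drawn is `COCc1cccc([C:6]#[N+:3][S-:7])c1.Br[C:9]#[CH:4]>>COCc1cccc(-[c:6]2[n:3][s:7][c:9](Br)[cH:4]2)c1`.

As drawn, from left to right, this step is a 1,3-dipolar cycloaddition of a nitrile sulfide to an alkyne.

What does the nitrile sulfide bring? `COCc1cccc([C:6]#[N+:3][S-:7])c1` brings a chain of three reacting atoms: C6, N3 and S7. C6 is joined to N3 by a triple bond and carries an aryl group, a phenyl ring with a methoxymethyl group meta to the point of attachment. N3 stands in the middle of the chain and is drawn with a positive formal charge. S7 stands at the end of the chain, is drawn with a negative formal charge and is bonded to N3 alone.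

What does the alkyne bring? `Br[C:9]#[CH:4]` brings two reacting atoms, C9 and C4, joined by a triple bond. C9 bears a bromine atom and C4 bears a hydrogen atom.

Which new bonds join the two molecules? Two bonds form, each from one end of the chain to one end of the alkyne. C6-C4 forms between the aryl-bearing carbon and the hydrogen-bearing carbon. S7-C9 forms between the sulfur atom and the bromine-bearing carbon.

What becomes of the two triple bonds? C6-N3 and C4-C9 are both drawn as triple bonds on the left and both stand as ring bonds on the right. As drawn, no bond breaks.

What is new in the product? `COCc1cccc(-c2cc(Br)sn2)c1` holds a new five-membered ring of one nitrogen, one sulfur and three carbon atoms. The aryl group, the bromine atom and the hydrogen atom all stay on their carbons, now as substituents of that ring.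

Both barriers count from the separated molecules, at B3LYP-D3(BJ)/def2-SVP in the gas phase, with geometries and harmonic frequencies of that level; in this class two molecules meet at the saddle point. The energy that vibrations keep at absolute zero, the zero-point energy, differs between starting point and saddle point: that difference is added. 7.9 kcal/mol in electronic energy, 8.2 kcal/mol with zero-point energy: a correction of +0.3 kcal/mol. Four in five of 337 counted reactions of the class show a correction from +0.3 kcal/mol to +0.8 kcal/mol, median +0.5 kcal/mol. A margin of 0.3 kcal/mol around the electronic barrier plus 0.5 kcal/mol took in at least four in five of these reactions: keep it for a further reaction. This reaction's own sum, 8.4 kcal/mol, misses the computed 8.2 kcal/mol by 0.2 kcal/mol: inside the margin.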